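A very reactive dipole should be meeting a triple bond here: that was the first thought on seeing these structures. You get to see what the forecaster saw, so here is the step as drawn: `[CH:3]#[N+:1][NH-:8].CC(=O)c1ccc(C[C:6]#[CH:5])cc1>>CC(=O)c1ccc(C[c:6]2[nH:8][n:1][cH:3][cH:5]2)cc1`. As drawn, from left to right, this step is a 1,3-dipolar cycloaddition of a nitrile imine to an alkyne. Partner A is `[CH:3]#[N+:1][NH-:8]`, which bears N1, C3 and N8, and partner B is `[CH:5]#[C:6]Cc1ccc(C(C)=O)cc1`, which bears C5 and C6.

Start by reading the drawing. What does partner A look like? C3 carries one hydrogen and a triple bond to N1, and N1 is joined to N8. N1 bears the positive charge, while N8 bears the negative charge and one hydrogen. What about partner B? Its triple bond runs from C5, the end carbon with one hydrogen, to C6. C6 is joined to a methylene group that leads to a benzene ring with an acetyl group at the para position. What has to change? Two bonds form, C3-C5 and N8-C6. The ring they close has five atoms: C3, N1, N8, C6 and C5. In the product, C6 still bears the methylene group and N8 still bears its hydrogen.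

What would you reason from there, with no computer at hand? The forecaster reasoned that the frontier-orbital gap between the two molecules would be small. It expected a large driving force as well, from a high-energy dipole going over into a new ring. That combination should give a low barrier. The transition state should then stand early on the path, with long forming bonds. The forecaster reasoned that the carbon-carbon interaction would dominate the orbital overlap. C3-C5 should then be noticeably shorter than N8-C6 at the transition state.

Now turn to the calculation. What follows is enthalpy at ωB97M-V/def2-TZVP on geometries from B3LYP-D3(BJ)/def2-SVP in the gas phase, with each barrier counted from the complex of the two partners, wherever nothing else is named. Begin with the two ends of the path, where the calculation gives a reaction energy of -103.2 kcal/mol between the minima at the two ends of the path, in enthalpy at ωB97M-V/def2-TZVP//B3LYP-D3(BJ)/def2-SVP in the gas phase. And how high is the climb between them? On the geometries optimised at B3LYP-D3(BJ)/def2-SVP, the saddle point's and those of the minima on both sides, the barrier in enthalpy above the complex of the two partners in the gas phase comes to 10.1 kcal/mol at B3LYP-D3(BJ)/def2-SVP, 10.6 kcal/mol at M06-2X/6-31G(d), 9.8 kcal/mol at PBE0-D3(BJ)/def2-TZVP, 12.4 kcal/mol at ωB97X-D/def2-SVP and 11.7 kcal/mol at ωB97M-V/def2-TZVP. The blind forecast of 9.5 kcal/mol for the barrier in enthalpy above the complex of the two partners at ωB97M-V/def2-TZVP//B3LYP-D3(BJ)/def2-SVP in the gas phase came out 2.2 kcal/mol too low.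

Does a continuum medium change that climb? At B3LYP-D3(BJ)/def2-SVP, in electronic energy, a conductor-like polarizable continuum model of acetonitrile in place of the gas phase raises the barrier, counted from the complex of the two partners, by 1.3 kcal/mol. At B3LYP-D3(BJ)/def2-SVP, in electronic energy, the SMD (solvation model based on density) continuum model of acetonitrile in place of the gas phase moves the barrier, counted from the complex of the two partners, by 0.8 kcal/mol: the two values count as about the same.

Next, look at the saddle point itself. It has a single imaginary frequency of 412i cm-1, and the path runs in one stage. Take the forming bonds one at a time, beginning on the carbon side of the ring. The optimised structure has a C3-C5 distance of 2.30 Å at the transition state. The forecast of 2.25 Å for C3-C5 came out 0.05 Å too short, which counts as a hit. On the nitrogen side you find an N8-C6 distance of 2.45 Å. The forecast of 2.50 Å for N8-C6 came out 0.05 Å too long, which counts as a hit. Where do these two distances end up? The computed product has a C3-C5 distance of 1.42 Å at the product end of the path and an N8-C6 distance of 1.36 Å. And how is the motion shared out at the saddle point? Of the stretching of the two forming bonds in the imaginary mode, C3-C5 makes up 70%.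

Now you need the electrons. Charges are IAO charges and bond orders are Wiberg bond orders in the IAO basis, at B3LYP-D3(BJ)/def2-SVP. The computed saddle point has C3-C5 with a bond order of 0.25 at the transition state and N8-C6 with a bond order of 0.18. Around the rest of the ring you meet N1-N8 with a bond order of 1.50, C3-N1 with a bond order of 2.12 and C5-C6 with a bond order of 2.63. What about charge passing between the molecules? Partner A has given up 0.03 e of charge at the transition state, and partner B has taken up 0.03 e of charge at the transition state. So where on the path does this structure stand? C3-C5 has covered 19% of the way to its product bond order at the transition state, and N8-C6 has covered 14% of the way to its product bond order. The two forming bonds have made 16% of their change in bond order on average. The blind forecast that the transition state would be early holds: this is an early transition state.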